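On seeing the structures, the forecaster pictured a carbamoyl group sliding from one terminus to the other. The reactant is `[H]/N=C(\O)C(=C)C(N)=O` and the product is `C=C=C(O)NC(N)=O`. Read with labels, `[H]/[N:4]=[C:5](\O)[C:2](=C)[C:3](N)=O>>C=[C:2]=[C:5](O)[NH:4][C:3](N)=O`, the drawing says what must happen: C3 bears an amino group and a carbonyl oxygen, the C3-C2 bond breaks, and the C3-N4 bond forms. C5, which bears the hydroxy group, is joined to both C2 and N4.

What would such a shift cost? The forecaster reasoned that the carbonyl group on C3 should take up electron density during the bridging, and that this should let the group migrate with some ease. It thought that the amino group on C3 would take away part of that help. The forecaster argued that the hydroxy group on C5 would support the pivot carbon and would ease the climb. Against this, the forecaster judged that making a cumulated pair of double bonds in a neutral thermal shift should be costly, and that giving up the conjugation between amide and alkene would add to the cost. How would the bridge look? The breaking bond was expected to be stretched past a normal single bond, while the forming bond should be somewhat the shorter of the two. The forecaster assumed that the bridge would be close to symmetric, and it reasoned that the transition state should therefore lie about midway.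

What has to be known before anything else is whether a genuine saddle point exists. The optimised structure has the reacting atoms in a ring of four atoms, and it carries a single imaginary frequency of 377i cm-1. Which distance answers the question about the new bond? The saddle point has C3-N4 at 1.62 Å at the transition state. For comparison, the finished bond appears as C3-N4 at 1.40 Å at the product end of the path. On that forming distance, the blind forecast of 1.90 Å for C3-N4 at the transition state was 0.28 Å too long. The bond being given up starts as C3-C2 at 1.53 Å at the reactant end of the path, and the calculation then finds C3-C2 at 2.02 Å at the transition state. The forecast of 2.05 Å for C3-C2 was 0.03 Å too long, which counts as a hit.

Lengths alone do not say how far a bond has changed, and a definition is needed: by bond order is meant the Wiberg bond order in the IAO basis, by charge the IAO charge, at B3LYP-D3(BJ)/def2-SVP. By this count C3-N4 has made 63% of its change in bond order at the transition state, and C3-C2 has made 53% of its change in bond order. In the average, the two forming and breaking bonds have made 58% of their change in bond order on average. As to where the saddle point lies along the path, the blind forecast that the transition state would be central holds: the transition state is central.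

How high is the climb? A convention comes with the answer: what follows is electronic energy at ωB97M-V/def2-TZVP on geometries from B3LYP-D3(BJ)/def2-SVP in the gas phase wherever nothing else is named, with each barrier counted from the minimum at the reactant end of the path. The computed path shows a barrier in electronic energy above the minimum at the reactant end of the path at ωB97M-V/def2-TZVP//B3LYP-D3(BJ)/def2-SVP in the gas phase that comes to 67.2 kcal/mol. Regarding this height, the blind forecast of 46.0 kcal/mol for the barrier in electronic energy above the minimum at the reactant end of the path at ωB97M-V/def2-TZVP//B3LYP-D3(BJ)/def2-SVP in the gas phase was 21.2 kcal/mol too low.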